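Which bonds have to be made and broken in `O=[S:7]1(=O)[CH2:2][CH:4]=[CH:9][CH:8]=[C:10](Oc2ccccc2)[CH2:1]1>>O=[S:7]=O.c1ccc(O[C:10](/[CH:8]=[CH:9]\[CH:4]=[CH2:2])=[CH2:1])cc1`? The step drawn here, read from left to right, is a cheletropic loss of sulfur dioxide from a 2,7-dihydrothiepine 1,1-dioxide to a hexa-1,3,5-triene whose middle double bond is cis along the chain. Start with what must break: C2-S7 and C1-S7, the two carbon-sulfur bonds of the ring. And what has to be made? No bond between atoms that are unbonded in the reactant. The reactant is a seven-membered ring of S7 and six carbons, running S7, C2, C4, C9, C8, C10, C1 and back to S7. S7 carries two oxygens, each doubly bonded, and the ring's two carbon-carbon double bonds are C4-C9 and C8-C10. What sits at the two carbons bonded to S7? C2 and C1 are each a methylene carbon with two hydrogens. C1 stands next to C10, which carries the phenoxy group through its oxygen and has no hydrogen. C2 stands next to C4, which has one hydrogen, as do C9 and C8. And on the right of the arrow? Two molecules: sulfur dioxide, made of S7 and its two oxygens, and an open chain of six carbons, C1, C10, C8, C9, C4, C2, with the phenoxy group on C10. Along that chain, C2-C4 rises to a double bond, C9-C8 rises to a double bond and C10-C1 rises to a double bond, while C4-C9 drops to a single bond and C8-C10 drops to a single bond. C2 and C1 are the methylene ends of the triene, and C9-C8 is its cis middle double bond. Every structure stays as optimised in the gas phase; a solvent model changes the energy alone; every barrier here is an electronic energy at B3LYP-D3(BJ)/def2-SVP; barriers are heights above the reactant at its lowest located minimum. From the gas phase to a conductor-like polarizable continuum model of toluene this step's barrier goes from 16.5 kcal/mol to 16.9 kcal/mol, a shift of +0.4 kcal/mol with the change of medium. Taking the 137 counted steps of the class together, a median shift of +0.6 kcal/mol is found, and a span of +0.1 kcal/mol to +0.8 kcal/mol for eight of ten; this step, itself counted, lies within that span. As for a further step of this class, the barrier in the conductor-like model of toluene is estimated as the one in the gas phase plus 0.6 kcal/mol; the margin on that is 0.5 kcal/mol, the farthest that the span runs from its median; that margin is on the change of medium alone; at 0.5 kcal/mol the margin is over half of the median's 0.6 kcal/mol: the rule says which way the barrier shifts rather than how far. Taking this step as the case, 16.5 kcal/mol plus 0.6 kcal/mol is 17.1 kcal/mol, and the calculation in the conductor-like model of toluene has 16.9 kcal/mol, so that 0.2 kcal/mol lies between the two, inside the margin; without the 0.6 kcal/mol of the rule the gap is 0.4 kcal/mol. B3LYP-D3(BJ)/def2-SVP puts this step's gas-phase barrier too low: on the same geometries ωB97M-V/def2-TZVP gives 33.8 kcal/mol.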